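The ring of atoms in which the bonds change can be found in the reaction as drawn: `C[Si](C)(C)[CH:6]=[N+:8]=[N-:2].C[C:1]1=[CH:4]C(=O)OC1=O>>C[Si](C)(C)[C@H:6]1[N:8]=[N:2][C@@H:4]2C(=O)OC(=O)[C@:1]12C`. At the saddle point the reacting atoms C6, N8, N2, C4 and C1 form a ring of five atoms. As drawn, from left to right, this step is a 1,3-dipolar cycloaddition of a diazo compound to an alkene.

What is the diazo compound? It is `C[Si](C)(C)[CH:6]=[N+:8]=[N-:2]`, trimethylsilyldiazomethane. Its carbon, C6, carries one hydrogen and the trimethylsilyl group, whose silicon is bonded directly to C6. From C6 the chain runs to N8, which bears the formal positive charge, and on to the terminal atom N2, which bears the formal negative charge.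

What is the alkene? It is `CC1=CC(=O)OC1=O`, citraconic anhydride. The molecule is a cyclic anhydride with a ring of five atoms, and its carbon-carbon double bond lies inside that ring.

What do the two alkene carbons bear? C1 carries a methyl group and is bonded to one carbonyl carbon of the anhydride. C4 carries one hydrogen and is bonded to the other carbonyl carbon. Each alkene carbon thus has a carbonyl group next to it, and the two differ by methyl against hydrogen.

Which atoms meet? C6-C1 forms, and it joins the carbon with the silyl group to the carbon with the methyl group. N2-C4 forms, and it joins the terminal nitrogen to the alkene carbon with the hydrogen. Two bonds form in this step, and the drawing marks none as broken.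

What becomes of the bonds already there? C6-N8 drops to a single bond. C1-C4 drops to a single bond as well. N8-N2 is drawn with the same order on both sides of the arrow, and the formal charges on N8 and N2 are gone from the right-hand side.

What stands at the end? The product is `C[C@:1]12C(=O)OC(=O)[C@H:4]1[N:2]=[N:8][C@@H:6]2[Si](C)(C)C`, a bicycle. A new ring of five atoms, holding the nitrogen-nitrogen double bond, shares one carbon-carbon bond with the anhydride ring. C1 now carries the methyl group and no hydrogen, C4 keeps its hydrogen, and C6 keeps both its hydrogen and the trimethylsilyl group.

How far a bond has come means the share that it has made of its change in Wiberg bond order between the path's two ends; energies are electronic, at B3LYP-D3(BJ)/def2-SVP, in the gas phase, counted from the complex of the two partners.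

The step has a barrier of 19.0 kcal/mol and a reaction energy of -11.0 kcal/mol.

The saddle point has C6-C1 at 2.13 Å (bond order 0.44) and N2-C4 at 2.22 Å (bond order 0.33).

On the mean the two forming bonds have come 40% of their way at the saddle point; the 657 steps of its class computed alike show a median of 34%, eight of ten between 27% and 39%: this step lies at the upper edge of that span, within a point of its end.

These steps split at their median reaction energy, -23.3 kcal/mol: the more downhill half has its saddle points at a median of 32%, the other half at 37%: in this class the bonds have come less far at the saddle points of the more downhill steps; this step is of the less downhill half.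

Its class beside two others computed alike, in the order of their median reaction energies; each gives that median and the median of how far the bonds have come at the saddle points: 165 steps of the kind a Curtius rearrangement: -47.7 kcal/mol, 35%; this step's own class, 657 steps: -23.3 kcal/mol, 34%; 58 steps of the kind a 1,5-electrocyclisation of a vinyldiazo compound to a 3H-pyrazole: -2.4 kcal/mol, 41%.

In this step's class the bonds have come within 7 points of the class's median in eight of ten or more of the steps: so much to allow for on a next step of the class; less far the more downhill that next step is. For steps of this kind the more reliable ωB97M-V/def2-TZVP puts the reaction energy about 8 kcal/mol lower than B3LYP-D3(BJ)/def2-SVP does, which would make it about -19 kcal/mol for this step. At ωB97M-V/def2-TZVP the median reaction energy for this step's class would be about -31 kcal/mol in place of -23.3 kcal/mol. At ωB97M-V/def2-TZVP the median reaction energy for the Curtius rearrangement would be about -56 kcal/mol in place of -47.7 kcal/mol. At ωB97M-V/def2-TZVP the median reaction energy for the 1,5-electrocyclisation of a vinyldiazo compound to a 3H-pyrazole would be about -9 kcal/mol in place of -2.4 kcal/mol.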